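In `[C-:5]#[O+:9].C=C[C:1](=O)[N:2](C)O>>C=C[C:1](=O)[C:5](=[O:9])[N:2](C)O`, C1-C5 and N2-C5 have to be made and N2-C1 has to be broken. What changes in this step is this: a carbon-carbon bond forms, a carbon-nitrogen bond forms, a carbon-nitrogen bond breaks and a carbon-oxygen triple bond becomes a double bond; the class of this step holds steps that start from two molecules, taken from a public data set and computed anew, that share one pattern of such changes with it. In the steps of one class the same bonds change and the same ones share an atom; the members have at most 10 non-hydrogen atoms. One reactant is carbon monoxide, `[C-:5]#[O+:9]`, in which C5 and O9 share a triple bond, with a formal negative charge on C5 and a formal positive charge on O9. The other reactant, `C=C[C:1](=O)[N:2](C)O`, is an amide: C1 is its carbonyl carbon and also bears a vinyl group, while N2 is its nitrogen and bears a methyl group and a hydroxyl group. N2-C1 is the amide bond of this molecule. The transition state of the step has a ring of three of the four labelled atoms, C1, N2 and C5, and O9 lies outside it. The product `C=C[C:1](=O)[C:5](=[O:9])[N:2](C)O` has C5 between C1 and N2 as a new carbonyl carbon, double-bonded to O9, with the formal charges on C5 and O9 gone. Its two carbonyl groups stand on adjacent carbons, and N2 now bears C5 as its acyl carbon.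

Gas phase, electronic energies, barriers from the separated molecules; the geometries come from B3LYP-D3(BJ)/def2-SVP. The barrier of this step: 51.5 kcal/mol at B3LYP-D3(BJ)/def2-SVP; 57.7 kcal/mol at ωB97M-V/def2-TZVP; the move, +6.2 kcal/mol. In its class, 68 steps computed alike, the same change comes to +8.7 kcal/mol in the median and to between +6.4 kcal/mol and +11.5 kcal/mol in eight of ten: this step lies under the lower end of that span. What carries over to a next step computed alike is the barrier at B3LYP-D3(BJ)/def2-SVP plus the class's median, with an allowance of 2.8 kcal/mol, as an estimate of the barrier at ωB97M-V/def2-TZVP: of the steps counted, eight of ten or more bear that out. On this step itself the barrier at B3LYP-D3(BJ)/def2-SVP lies 6.2 kcal/mol from the one at ωB97M-V/def2-TZVP; the median added brings it to 60.2 kcal/mol, 2.5 kcal/mol away: within the allowance; the allowance is the longer of the span's two sides from the median, so a step beyond the end nearer the median can still lie within the allowance. This step is one of the 68 steps counted.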